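The bonds that change in `CN(C)/[CH:9]=[CH:2]/[CH:4]=[CH:7]\[CH:1]=[CH2:8]>>CN(C)[C@@H:9]1[CH2:8][CH:1]=[CH:7][CH:4]=[CH:2]1` are C8-C9, C8-C1, C7-C4, C2-C9, C1-C7 and C4-C2. As drawn, from left to right, this step is a 6 pi electrocyclic ring closure.

The reactant, `[CH2:8]=[CH:1]/[CH:7]=[CH:4]\[CH:2]=[CH:9]\N(C)C`, is an open chain of six carbon atoms, running C9, C2, C4, C7, C1, C8, in which three double bonds alternate with two single bonds. The product, `CN(C)[C@H:9]1[CH:2]=[CH:4][CH:7]=[CH:1][CH2:8]1`, is a ring of six carbon atoms, a cyclohexadiene that holds two double bonds. C8-C9 forms and joins the two ends of the chain. It is the one new bond of the step, and no bond breaks outright. C8-C1, C7-C4 and C2-C9, each drawn as a double bond in the reactant, drop to single bonds. C1-C7 and C4-C2, each drawn as a single bond in the reactant, rise to double bonds.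

The atoms of the new bond carry different groups. C9 bears the dimethylamino group: its nitrogen is bonded directly to C9 and carries two methyl groups, and C9 also holds one hydrogen. C8 is a methylene end with two hydrogens and no substituent. C2, C4, C7 and C1 each carry one hydrogen and no other group. As drawn, the dimethylamino group and C4 stand trans across C2-C9, and C2 and C1 stand cis across C7-C4.

The drawings fix the two ends of the path and the connections of the atoms at each end; what lies between those ends is a matter for the calculation. In the product C9 is a saturated ring carbon with four different neighbours: hydrogen, the nitrogen, C2 and C8. It is drawn as one stereocentre. C8 is a ring methylene, bonded to C9 and C1. The dimethylamino group stands on the ring carbon next to C8, and the double bonds C1-C7 and C4-C2 are joined through C7-C4.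

How far a bond has come means the share that it has made of its change in Wiberg bond order between the path's two ends; energies are electronic, at B3LYP-D3(BJ)/def2-SVP, in the gas phase, counted from the minimum at the reactant end of the path. 19.0 kcal/mol is the barrier, -14.2 kcal/mol the reaction energy. At the saddle point C8-C9 measures 2.31 Å (bond order 0.36). 35%: so far the forming bond has come at the saddle point; over 174 steps of the class, computed alike, the median is 40%, and the middle eight tenths run from 37% to 41%: this step lies under the lower end of that span. These steps split at their median reaction energy, -22.7 kcal/mol: the more downhill half has its saddle points at a median of 41%, the other half at 39%: 2 points apart, the more downhill half the further along, but step by step the tie is weak (a correlation of -0.45 between reaction energy and progress; short of -0.50): in this class the two halves do not part clearly; this step is of the less downhill half. Beside two other classes computed alike, from the most downhill on, each with its median reaction energy and the median of how far the bonds have come at its saddle points: a 1,3-dipolar cycloaddition of an azomethine ylide to an alkyne, 123 steps: -67.2 kcal/mol, 21%; this step's class, 174 steps: -22.7 kcal/mol, 40%; a loss of carbon monoxide from a furan-2,3-dione to an alpha-oxoketene, 158 steps: +18.8 kcal/mol, 69%. On a next step of this step's class allow for 3 points to either side of the class's median: eight of ten or more of its steps lie within that.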